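Four cycloadditions are compared in this case, and much of what matters can be read from the drawings before any energy enters. The phenyl member serves as the model, drawn as `c1ccc([N+:4](=[CH2:7])[O-:2])cc1.Cl[C:3]#[CH:5]>>Cl[C:3]1=[CH:5][O:2][N:4](c2ccccc2)[CH2:7]1`. Its nitrone `[CH2:7]=[N+:4]([O-:2])c1ccccc1` has two reacting ends, the oxygen O2 and the methylene carbon C7, and both are attached to the same nitrogen, N4. As drawn, N4 carries a positive formal charge and O2 a negative one, and C7 bears only hydrogens beside its bond to N4. The partner is the same in all four members: `[CH:5]#[C:3]Cl`, with chlorine on C3 and hydrogen on C5. No substituent other than that chlorine stands on a reacting atom of the alkyne.

All four reactions make the same connections. Two bonds form, C7-C3 and O2-C5, which joins the chlorine-bearing carbon to the methylene end and the hydrogen-bearing carbon to the oxygen end. C7-N4 drops to a single bond. C3-C5 is drawn triple in the alkyne and double in the product. At the transition state the reacting atoms form a ring of five atoms. The product of the phenyl member, `Cl[C:3]1=[CH:5][O:2][N:4](c2ccccc2)[CH2:7]1`, holds O2, N4, C7, C3 and C5 in its ring, with the chlorine still on C3 and the hydrogen still on C5.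

What differs is the group on N4. That nitrogen stands between O2 and C7, and the varied group therefore sits next to both reacting ends of the nitrone while being attached to neither. The members fall into two pairs by the first atom of that group. In the (methoxycarbonyl)methyl member, `[CH2:7]=[N+:4]([O-:2])CC(=O)OC`, and the ethyl member, `[CH2:7]=[N+:4]([O-:2])CC`, N4 is bonded to a methylene carbon. That methylene leads on to an ester carbonyl carbon in the one case and to a methyl group in the other. In the phenyl member and in the cyclopropyl member, `[CH2:7]=[N+:4]([O-:2])C1CC1`, N4 is bonded to a ring carbon, of a six-membered ring in the one case and of a three-membered ring in the other.

From the structures alone a forecaster could rank these four. The forecaster reasoned that the group on N4 would act electronically through nitrogen. It assumed that the nitrone would act mainly as the electron-rich partner toward the chloroalkyne. Added density at C7 and O2 should ease the approach, and conjugation given up as N4 pyramidalizes should raise the barrier. The forecaster judged the ethyl group a plain donor with no conjugation to lose, and it expected the lowest barrier there. The cyclopropyl member was expected slightly above ethyl because a small interaction of its bent bonds with the nitrone would be partly lost as N4 rehybridized. The ester was expected to draw density from C7 and O2 and to put its member above both simple alkyl cases. The phenyl member was expected to have the highest barrier because its direct conjugation with the nitrone would be sacrificed on the way to the transition state.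

For the computed energies, what follows is electronic energy at ωB97M-V/def2-TZVP on geometries from B3LYP-D3(BJ)/def2-SVP in the gas phase, with each barrier counted from the separated molecules, wherever nothing else is named. The barriers as computed come next. The blind forecast that the barriers would rise in the order the ethyl member, the cyclopropyl member, the (methoxycarbonyl)methyl member and the phenyl member does not hold: in rising order of the barrier in electronic energy above the separated molecules at ωB97M-V/def2-TZVP//B3LYP-D3(BJ)/def2-SVP in the gas phase: the phenyl member, 10.7 kcal/mol; the (methoxycarbonyl)methyl member, 11.9 kcal/mol; the ethyl member, 13.6 kcal/mol, and the cyclopropyl member, 14.1 kcal/mol, about the same. The series covers a range of 3.4 kcal/mol between the lowest and the highest value of the barrier in electronic energy above the separated molecules at ωB97M-V/def2-TZVP//B3LYP-D3(BJ)/def2-SVP in the gas phase in the series.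

Now the reaction energies as the calculation has them. In rising order of the reaction energy in electronic energy between the separate, relaxed molecules of the two sides at ωB97M-V/def2-TZVP//B3LYP-D3(BJ)/def2-SVP in the gas phase: the (methoxycarbonyl)methyl member, -57.2 kcal/mol, and the phenyl member, -57.2 kcal/mol, about the same; the cyclopropyl member, -55.4 kcal/mol, and the ethyl member, -54.8 kcal/mol, about the same. Does the reaction energy go along with the barrier here?

Among the four members, in every pair that differs in both, the lower barrier in electronic energy above the separated molecules at ωB97M-V/def2-TZVP//B3LYP-D3(BJ)/def2-SVP in the gas phase goes with the lower reaction energy between the separate, relaxed molecules of the two sides; in one further pair the barrier differs though the reaction energy does not.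

Geometry at the transition state is the next quantity. The optimised structures have 2.21 Å for C7-C3 and 2.22 Å for O2-C5 at the transition state of the phenyl member, and 2.22 Å for C7-C3 and 2.17 Å for O2-C5 at the transition state of the (methoxycarbonyl)methyl member. The two remaining members have 2.18 Å for C7-C3 and 2.17 Å for O2-C5 at the transition state of the ethyl member, and 2.15 Å for C7-C3 and 2.19 Å for O2-C5 at the transition state of the cyclopropyl member. Does the C7-C3 distance at the transition state go along with the barrier?

Among the four members, in every pair that differs in both, the lower barrier in electronic energy above the separated molecules at ωB97M-V/def2-TZVP//B3LYP-D3(BJ)/def2-SVP in the gas phase goes with the longer C7-C3 distance at the transition state; in two further pairs the barrier differs though that distance does not.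

The bond orders are of Wiberg's kind, in the IAO basis, at B3LYP-D3(BJ)/def2-SVP. Each new bond can also be placed on the scale of its own change in bond order. With the six-membered ring on N4, C7-C3 stands at 31% of its change in bond order at the transition state of the phenyl member, and O2-C5 stands at 23% of its change in bond order. The group that carries the ester gives a further pair of values: C7-C3 stands at 31% of its change in bond order at the transition state of the (methoxycarbonyl)methyl member, and O2-C5 stands at 26% of its change in bond order. With the plain open chain on N4, C7-C3 stands at 33% of its change in bond order at the transition state of the ethyl member, and O2-C5 stands at 26% of its change in bond order. For the three-membered ring on N4, C7-C3 stands at 35% of its change in bond order at the transition state of the cyclopropyl member, and O2-C5 stands at 25% of its change in bond order. The transition state is early in all four members.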